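The ethyl member is `CC[N+:3](=[CH2:9])[O-:5].N#C/[CH:8]=[CH:4]\C#N>>CC[N:3]1[CH2:9][C@H:8](C#N)[C@H:4](C#N)[O:5]1`, and the allyl member is `C=CC[N+:3](=[CH2:9])[O-:5].N#C/[CH:8]=[CH:4]\C#N>>C=CC[N:3]1[CH2:9][C@H:8](C#N)[C@H:4](C#N)[O:5]1`.

The pair shown is made of two reactions of a single class: from left to right as drawn, a 1,3-dipolar cycloaddition of a nitrone to an alkene each time.

In both reactions the same alkene stands on the left-hand side, `N#C/[CH:8]=[CH:4]\C#N`, with one cyano group on each of its carbons, C8 and C4. Beside it stands a nitrone in which the methylene carbon C9 is double-bonded to N3; N3 carries a positive formal charge and O5 a negative one. The right-hand side of each reaction holds one neutral molecule, a five-membered ring running through N3, C9, C8, C4 and O5, with C8 and C4 drawn as stereocentres. This ring has two bonds that the left-hand side lacks: C9-C8 and O5-C4. The two double bonds of the left-hand side are gone: C9-N3 drops to a single bond, and C8-C4 drops to a single bond. The one group changed is the substituent on N3, an ethyl group in the ethyl member and an allyl group in the allyl member. On both sides of each reaction this group sits directly on N3, an atom whose bonds change. In the allyl member, the group's own double bond stands one carbon removed from N3.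

For both members the reaction energy is taken between the separate, relaxed molecules of the two sides, right-hand side less left-hand side; the level B3LYP-D3(BJ)/def2-SVP and electronic energy are common to the four reaction energies; reactants and products keep their gas-phase structures, and the solvent model is applied to these in a single-point calculation; two reaction energies within 1.0 kcal/mol of each other are too close to call; otherwise the more negative one is named as the lower.

For the reaction energy in the gas phase the calculation returns -24.4 kcal/mol for the ethyl member and -26.6 kcal/mol for the allyl member; the allyl member's reaction energy is the lower of the two, by 2.2 kcal/mol.

The reaction energies in a conductor-like polarizable continuum model of acetonitrile are -20.7 kcal/mol (the ethyl member) and -23.3 kcal/mol (the allyl member), so that the allyl member lies 2.6 kcal/mol lower.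

The difference, the allyl member's reaction energy less the ethyl member's, is itself a reaction energy: that of a formal exchange, the allyl member's reaction run forwards and the ethyl member's run backwards.

As the medium changes, the ethyl member's reaction energy shifts by +3.7 kcal/mol, the allyl member's by +3.3 kcal/mol; the difference between the two changes by 0.4 kcal/mol, from -2.2 kcal/mol to -2.6 kcal/mol.

For 286 pairs from 353 reactions of the class, the median sizes are 3.9 kcal/mol for the shift of a reaction energy and 0.7 kcal/mol for the change of a difference; in eight pairs out of ten the change stays at 1.4 kcal/mol or less; ranking is possible in the gas phase for 195 pairs: in the conductor-like model of acetonitrile the ranking comes out the same in 161, opposite in none, too close to call in 34; that count includes this pair.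

For a pair of the class that was not counted, the difference in the gas phase serves as the estimate in the conductor-like model of acetonitrile, to within 1.4 kcal/mol eight times out of ten; the lower member stays the lower in 161 of 195 pairs that can be ranked; single reaction energies are shifted at least twice as much, 3.9 kcal/mol against 0.7 kcal/mol in the median; the 1.4 kcal/mol reflects how the differences scatter, not how accurate the continuum model is.

The rule, applied to this pair, misses by 0.4 kcal/mol, within the 1.4 kcal/mol allowed; and the allyl member keeps the lower reaction energy from the gas phase to the conductor-like model of acetonitrile.

How often such an estimate holds was counted on some computed cases of the class; for further cases it may hold less often.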